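Picture what the forecaster had on the desk: two drawn molecules, the drawn product, the list of bonds that change, and nothing that a computer had produced. No energy, no length, no orbital. You are in the same position for the next few minutes, so look at the drawings with me.

Partner A is `[O-:5][N+:6]#[C:2]C(F)(F)F`, which bears C2, O5 and N6, and partner B is `O=[N+]([O-])/[CH:3]=[CH:1]/C(F)(F)F`, which bears C1 and C3. In the first molecule C2 carries a trifluoromethyl group and is triply bonded to N6, which holds a formal positive charge, and O5 at the end holds the negative one. In the second molecule C3 carries the nitro group and C1 carries another trifluoromethyl group. What has to happen? C2-C3 forms and O5-C1 forms, and the product `O=[N+]([O-])[C@@H]1C(C(F)(F)F)=NO[C@H]1C(F)(F)F` is a ring of five atoms.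

How did the forecast run from there? The forecaster reasoned that both molecules bear withdrawing groups and that the frontier orbitals of both sides should therefore lie low. It reasoned that neither pairing of orbitals would be strongly favoured, and it expected a barrier somewhat above that of simpler additions of this kind. For the geometry, the forecaster mistakenly thought the nitro-bearing carbon would be the more reactive end of the alkene, though the nitro group makes the far carbon, C1, the electrophilic one. It also mistook the carbon end of the three-atom partner for the more nucleophilic one, which in a nitrile oxide is the oxygen, and on those premises the carbon-carbon contact was expected to be the shorter of the two at the saddle point. The carbon-oxygen contact should then be the longer one, since the forecaster, by the same mistake about the alkene, judged the carbon with the trifluoromethyl group to be less activated. With both contacts expected to stand beyond their final lengths, the forecaster concluded that the saddle point would be early, as a strongly exothermic ring closure should have it.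

Now the calculation, beginning with geometry. The five reacting atoms form a ring at the saddle point, which has a single imaginary frequency of 396i cm-1. Where does the carbon-carbon contact stand? The optimised saddle point has C2-C3 at 2.20 Å at the transition state, against C2-C3 at 1.50 Å at the product end of the path. The blind forecast of 2.15 Å for C2-C3 at the transition state was 0.05 Å too short, which counts as a hit. And the oxygen end? There the structure shows O5-C1 at 2.28 Å, and the ring in the end has O5-C1 at 1.44 Å at the product end of the path. On this second distance, the blind forecast of 2.45 Å for O5-C1 at the transition state was 0.17 Å too long.

Lengths are one ruler; bond orders are another. A word on terms: by bond order is meant the Wiberg bond order in the IAO basis, by charge the IAO charge, at B3LYP-D3(BJ)/def2-SVP. By that ruler C2-C3 stands at 29% of its change in bond order at the transition state, and O5-C1 stands at 25% of its change in bond order. The old multiple bonds can be read the same way: you find C2-N6 with a bond order of 2.11 and C3-C1 with a bond order of 1.59. Averaged, the two forming bonds have made 27% of their change in bond order on average. As to the place of the saddle point on the path, the blind forecast that the transition state would be early holds: the saddle point is early.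

What about the orbitals? In the calculation the gap from the HOMO of partner A to the LUMO of partner B at B3LYP-D3(BJ)/def2-SVP, 5.0 eV, is smaller than the gap from the HOMO of partner B to the LUMO of partner A at B3LYP-D3(BJ)/def2-SVP, 7.6 eV. At this level the gaps favour the first pairing more strongly than the forecaster expected. Charge moves along with that: partner A has given up 0.04 e of charge at the transition state.

That leaves the height of the barrier. For the convention, energies are given in electronic energy at ωB97M-V/def2-TZVP//B3LYP-D3(BJ)/def2-SVP in the gas phase, unless something else is named, and a barrier is counted from the separated molecules. You can split the climb into what it costs to bend each molecule and what the bent molecules get back from each other: the 16.9 kcal/mol of electronic energy to distort partner A, the 5.8 kcal/mol of electronic energy to distort partner B and the electronic interaction energy of -16.3 kcal/mol between them add up to the barrier of 6.4 kcal/mol in electronic energy above the separated molecules at B3LYP-D3(BJ)/def2-SVP in the gas phase. How does the height depend on the functional? Two other single points give you a 10.2 kcal/mol barrier in electronic energy above the separated molecules at PBE0-D3(BJ)/def2-TZVP//B3LYP-D3(BJ)/def2-SVP in the gas phase and a 14.2 kcal/mol barrier in electronic energy above the separated molecules at ωB97X-D/def2-TZVP//B3LYP-D3(BJ)/def2-SVP in the gas phase. The product side lies at a reaction energy of -52.7 kcal/mol in electronic energy between the separate, relaxed molecules of the two sides at ωB97M-V/def2-TZVP//B3LYP-D3(BJ)/def2-SVP in the gas phase. Finally, the reference method yields a 10.9 kcal/mol barrier in electronic energy above the separated molecules at ωB97M-V/def2-TZVP//B3LYP-D3(BJ)/def2-SVP in the gas phase. The blind forecast of 13.0 kcal/mol for the barrier in electronic energy above the separated molecules at ωB97M-V/def2-TZVP//B3LYP-D3(BJ)/def2-SVP in the gas phase was 2.1 kcal/mol too high.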